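`COC(=O)[C:2]1=[CH:8][CH:7]=[CH:9]C1.CC(=O)OC[CH:3]=[O:1]`

One thing changes between our two reactions: the group on C2, a methoxycarbonyl group in one member and a methyl group in the other. Let us put both on the board, the methoxycarbonyl member as `COC(=O)[C:2]1=[CH:8][CH:7]=[CH:9]C1.CC(=O)OC[CH:3]=[O:1]>>COC(=O)[C@:2]12C[C@H:9]([CH:7]=[CH:8]1)[C@@H:3](COC(C)=O)[O:1]2` and the methyl member as `C[C:2]1=[CH:8][CH:7]=[CH:9]C1.CC(=O)OC[CH:3]=[O:1]>>CC(=O)OC[C@@H:3]1[C@@H:9]2C[C@@:2](C)([CH:8]=[CH:7]2)[O:1]1`. We read the atoms off the drawings. C2 and C9 are the two ends of the diene, and the aldehyde of the second molecule brings C3 and O1. Two bonds form, C9-C3 and C2-O1. In the same step C3-O1, C2-C8 and C7-C9 each drop to a single bond and C7-C8 rises to a double bond. The group we changed stands directly on C2, an atom that gains a bond, while C9 sits at the other end of the diene.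

That leaves us with some open questions. What does the change on C2 do to the barrier? How far has the bond at C2 come at each transition state, and how far the bond at C9? Where does each step end?

We begin with the energies, and the level is ωB97M-V/def2-TZVP//B3LYP-D3(BJ)/def2-SVP in the gas phase, the energies are given in electronic energy and a barrier is counted from the separated molecules, unless something else is named. Each member's transition state is the exo one; the endo paths are not compared here. In the calculation, going from the methyl member to the methoxycarbonyl member raises the barrier in electronic energy above the separated molecules at ωB97M-V/def2-TZVP//B3LYP-D3(BJ)/def2-SVP in the gas phase by 5.8 kcal/mol, from 16.5 kcal/mol to 22.3 kcal/mol.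

Now we look at each transition state. The bond to ask about is C2-O1, at the changed atom, and then C9-C3. Progress along a bond needs a scale, and the bond orders are of Wiberg's kind, in the IAO basis, at B3LYP-D3(BJ)/def2-SVP. We take the methoxycarbonyl member, where the two bonds can be set against each other: C9-C3 is further along than C2-O1 at the transition state of the methoxycarbonyl member. And with the methyl group on C2? At the transition state of the methyl member, C9-C3 is further along than C2-O1. Placing the two members side by side, the two members are about the same in the mean share of their change in bond order that the two forming bonds have made, the share of its change in bond order that C9-C3 has made, the share of its change in bond order that C2-O1 has made and the synchronicity, all at the transition state. Where on the path do these saddle points stand? The transition state is central in both members.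

Then we follow the step to its end, where C2 carries O1 as well as its group. For the computed products, the reaction energy in electronic energy between the separate, relaxed molecules of the two sides at ωB97M-V/def2-TZVP//B3LYP-D3(BJ)/def2-SVP in the gas phase for the methoxycarbonyl member, -7.4 kcal/mol, is higher than that for the methyl member, -15.3 kcal/mol.

One more pair of barriers goes on the board, from the geometries' own level: the barrier in electronic energy above the separated molecules at B3LYP-D3(BJ)/def2-SVP in the gas phase for the methyl member, 12.8 kcal/mol, is lower than that for the methoxycarbonyl member, 16.6 kcal/mol.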